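Notes to self, reading the drawing before anything else. In `[CH2:9]=[N+:8]([O-:6])C(C)(C)C` the nitrogen N8 carries a tert-butyl group and the formal plus charge; O6 sits on N8 with the formal minus charge, and C9 is a bare methylene end double-bonded to N8. In `[CH2:2]=[CH:1]C(=O)C(F)(F)F` the trifluoroacetyl group stands on C1, which also bears one hydrogen, while C2 is the terminal methylene end of the double bond. The step as drawn: `CC(C)(C)[N+:8](=[CH2:9])[O-:6].O=C(C(F)(F)F)[CH:1]=[CH2:2]>>CC(C)(C)[N:8]1[CH2:9][C@H:1](C(=O)C(F)(F)F)[CH2:2][O:6]1`.

As drawn, from left to right, this step is a 1,3-dipolar cycloaddition of a nitrone to an alkene.

Reading across the arrow, two bonds form: C9-C1 and O6-C2. C1-C2 drops to a single bond, and C9-N8 drops to a single bond. The formal charges on N8 and O6 are gone in the drawn product. That product holds a five-membered ring. N8, C9, C1, C2 and O6 are its members, with the tert-butyl group still on N8 and the trifluoroacetyl group still on C1. The transition state in the calculation is endo, with the trifluoroacetyl group as reference group, and s-cis. Open for now: where that transition state lies on the path, how high it stands, and how the two new bonds divide the work between them.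

Unless something else is named, barriers are counted from the complex of the two partners and given in electronic energy, in the gas phase, at B3LYP-D3(BJ)/def2-SVP. For how far a bond has come, by bond order is meant the Wiberg bond order in the IAO basis. Watch C9-C1 and O6-C2 from the reactant end on. 3% of the way along the stretch of the path in which the bonds change, the electronic energy at B3LYP-D3(BJ)/def2-SVP in the gas phase lies 1.6 kcal/mol above the complex of the two partners; C9-C1 measures 2.82 Å (bond order 0.05), O6-C2 measures 2.30 Å (0.16).

Where does the transition state lie? The transition state lies at 46% of the stretch of the path in which the bonds change. How high is it? The calculation gives a barrier that comes to 7.5 kcal/mol above the complex of the two partners, in electronic energy at B3LYP-D3(BJ)/def2-SVP in the gas phase. Beside it stands a barrier that comes to 7.5 kcal/mol above the complex of the two partners, in electronic energy at ωB97M-V/def2-TZVP//B3LYP-D3(BJ)/def2-SVP in the gas phase. Early, central or late? Early or late is judged here by the bond orders: on average the two forming bonds have come 41% of their way at the transition state (early under 40%, late over 60%), which makes it central; the place on the way, in per cent of the stretch, is a second measure.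

Which of the two new bonds has come further there? O6-C2 is further along than C9-C1 at the transition state. Do C9-C1 and O6-C2 change together or one after the other? Along the path O6-C2 changes before C9-C1. And where along the stretch does each reach the middle of its change? O6-C2 reaches half of its change at 40% of the stretch of the path in which the bonds change, and C9-C1 reaches half of its change at 69% of that stretch. Along the path the bonds change in one stage.

Back to C9-C1 and O6-C2. 50% of the way along the stretch of the path in which the bonds change, the electronic energy at B3LYP-D3(BJ)/def2-SVP in the gas phase lies 7.5 kcal/mol above the complex of the two partners; C9-C1 measures 2.40 Å (bond order 0.26), O6-C2 measures 1.69 Å (0.66). The path goes on beyond the point at 50% of that stretch: the energy there is still 21.9 kcal/mol above the minimum at the product end of the path. The whole step comes with a -14.4 kcal/mol reaction energy between the minima at the two ends of the path, in electronic energy at B3LYP-D3(BJ)/def2-SVP in the gas phase.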